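`C[CH:7](C)[S:5][S@@:1](c1c(F)c(F)c(F)c(F)c1F)=[O:4]`

Which bonds change in the step below, and what is its barrier?

C7 is a secondary carbon: it carries two methyl groups, one hydrogen, H7, and the sulfur S5. S5 has two neighbours, C7 and S1. S1 is a sulfinyl sulfur and a stereocentre as drawn: it carries S5, the oxygen O4 through a drawn double bond, and a pentafluorophenyl group, whose six-membered ring has fluorine on each of the five carbons that are not joined to sulfur. The step as drawn is `C[CH:7](C)[S:5][S@@:1](c1c(F)c(F)c(F)c(F)c1F)=[O:4]>>C[C:7](C)=[S:5].Fc1c(F)c(F)c([S:1][OH:4])c(F)c1F`. As drawn, from left to right, this step is a syn elimination of a thiosulfinate over five centres, giving a thiocarbonyl compound and a sulfenic acid.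

The reactant is a single molecule, and the atoms C7, S5, S1 and O4 form a connected chain, with H7 on the C7 end and O4 at the far end. H7-C7 breaks and H7-O4 forms. S5-S1 breaks, and this divides the reactant into two molecules. C7-S5 rises to a double bond, and S1-O4 drops to a single bond. At the saddle point the reacting atoms form a ring of five atoms. In the products, C7 bears no hydrogen and S5 is a terminal sulfur. O4 is now a hydroxyl oxygen, and S1 bears just this oxygen and the ring carbon, so it is no longer a stereocentre.

The two barriers are taken from the reactant at its lowest located minimum; one level serves throughout, B3LYP-D3(BJ)/def2-SVP in the gas phase, for geometries and harmonic frequencies too; in this class one molecule passes through the saddle point. Zero-point energy is what a molecule's vibrations keep at absolute zero; a barrier takes in its change from starting point to saddle point. In electronic energy the barrier is 15.3 kcal/mol, with zero-point energy 11.6 kcal/mol: this step's correction comes to -3.7 kcal/mol. Over 96 counted steps of the class: a median correction of -3.5 kcal/mol, -3.9 kcal/mol to -3.3 kcal/mol for four in five; this step's correction lies inside that range. A margin of 0.4 kcal/mol around the electronic barrier less 3.5 kcal/mol took in at least four in five of these steps: keep it for a further step. 15.3 kcal/mol less 3.5 kcal/mol leaves 11.8 kcal/mol; computed: 11.6 kcal/mol; the gap, 0.2 kcal/mol, lies inside the margin. A basis as small as def2-SVP describes oxidised sulfur poorly. This step's electronic barrier is better taken from ωB97M-V/def2-TZVP, which on the same geometries gives 27.1 kcal/mol.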